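`C[Si](C)(C)C[C@H:1]1[CH:5]=[CH:4][CH2:7][N:9]=[N:2]1>>C[Si](C)(C)C/[CH:1]=[CH:5]/[CH:4]=[CH2:7].[N:9]#[N:2]`

`c1cc([C@H:1]2[CH:5]=[CH:4][CH2:7][N:9]=[N:2]2)co1>>c1cc(/[CH:1]=[CH:5]/[CH:4]=[CH2:7])co1.[N:2]#[N:9]`

The two reactions drawn here belong to one class: read from left to right, each is a retro-Diels-Alder loss of dinitrogen from a 3,6-dihydropyridazine to a diene.

The two structures differ in the group on C1 alone. In the (trimethylsilyl)methyl member that group is a methylene bearing a trimethylsilyl group, which places the silicon one atom away from the ring. In the 3-furyl member it is a furan ring, joined to C1 through a ring carbon that is not bonded to the furan oxygen. Each reactant is a six-membered ring of four carbons and two adjacent nitrogens. The ring runs C1, N2, N9, C7, C4, C5 and back to C1; N9 and N2 are doubly bonded, C4 and C5 are doubly bonded, and C7 is a methylene. In both reactions C1-N2 breaks and C7-N9 breaks, and no bond forms between atoms that were unbonded in the reactant. N9-N2 rises to a triple bond and leaves as dinitrogen. C1-C5 rises to a double bond, C4-C7 rises to a double bond, and C5-C4 drops to a single bond. The varied group therefore stands directly on an atom of a breaking bond. The other product of each member is a diene running C1, C5, C4, C7, with that group on C1 and C7 as its methylene end.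

The barriers are given in electronic energy, all of them at B3LYP-D3(BJ)/def2-SVP; no lower barrier is named where the two lie within 1.0 kcal/mol; for either member a barrier is the height above the reactant at its lowest located minimum; the energies in both media rest on the geometries optimised in the gas phase. The (trimethylsilyl)methyl member's barrier stands at 8.0 kcal/mol and the 3-furyl member's at 5.8 kcal/mol in the gas phase, a gap of 2.2 kcal/mol with the 3-furyl member as the lower. The (trimethylsilyl)methyl member comes to a barrier of 8.5 kcal/mol in a conductor-like polarizable continuum model of toluene, the 3-furyl member to one of 6.3 kcal/mol, a gap of 2.2 kcal/mol with the 3-furyl member as the lower. The (trimethylsilyl)methyl member's barrier moves by +0.5 kcal/mol from the gas phase to the conductor-like model of toluene, the 3-furyl member's by +0.5 kcal/mol: taken as the 3-furyl member's barrier less the (trimethylsilyl)methyl member's, the gap is -2.2 kcal/mol before the change and after, the same to the tenth. With 315 pairs of 253 reactions of this class counted, a barrier's move has a median size of 1.1 kcal/mol, a gap's move one of 0.2 kcal/mol, and eight of ten gaps move by no more than 0.4 kcal/mol; among the 144 pairs with a called gap in the gas phase the order is the same in the conductor-like model of toluene for 127, the other way round for none and too close to call for 17; this pair is among those counted. Should a further pair of this class come up, the gap in the gas phase carries over to the conductor-like model of toluene as it is, within 0.4 kcal/mol in eight cases of ten; against a gap's 0.2 kcal/mol, a barrier's own median move is 1.1 kcal/mol: twice as much or more; how true the continuum model is lies outside these numbers. This pair's own move of the gap, 0.0 kcal/mol, lies within the 0.4 kcal/mol that covers eight cases of ten; the 3-furyl member has the lower barrier in the gas phase and in the conductor-like model of toluene alike: the order holds.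

How often such an estimate holds was counted on some computed cases of the class; for further cases it may hold less often.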